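On seeing `C1CC[NH+:8](C1)[C@@]([C@H]1[C@@H](c2c(cc(cc2)Cl)N1)C(=O)OC)(OCC(F)(F)F)[O-:10].[O:4]=[c:9]1[nH:6]cccc1>>FC(F)(F)CO[C@]([N:8]1CCCC1)([OH:10])[C@@H]1Nc2cc(Cl)ccc2[C@H]1C(OC)=O.[n:6]1[c:9](cccc1)[OH:4]`, the forecaster thought of the pyridone as a shuttle that gives one proton and takes another.

As drawn, the step is a proton relay through 2-pyridone that turns a zwitterionic tetrahedral adduct into the neutral one.

What does the drawing fix? In the substrate N8 bears H8 and a formal positive charge, and O10 bears a formal negative charge. Both atoms sit on one carbon, which also carries a trifluoroethoxy group. In the pyridone N6 bears H6, and O4 is double-bonded to C9. In the products O10 bears the former H6 and O4 bears the former H8. Two bonds form, O10-H6 and H8-O4, and two break, N8-H8 and N6-H6. O4-C9 becomes a single bond.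

How high should the barrier be? The forecaster reasoned that charges separated on nearby atoms should be very unfavourable. It expected their removal to be strongly downhill, even after paying for the less stable tautomer. The forecaster concluded that so exergonic a step should have a small barrier.

Where should the two protons stand at the transition state? The forecaster expected the transfers to be concerted and unequal. In the forecaster's view the alkoxide oxygen O10 was the strongest base present and the pyridone hydrogen was fairly acidic. The forecaster reasoned that H6 should therefore run ahead and lie mostly on O10. O10-H6 should be close to a normal hydroxyl bond at the saddle point. The forecaster pictured O4 pulling H8 off N8 as the remaining event. N8-H8 should be clearly stretched and short of the midpoint. The forecaster reasoned that so exergonic a step should bring the saddle point early for this proton.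

What does the calculation find for the energy?

Both geometries and energies come from OrbMol v2, a neural network potential. Values are gas-phase free energy (1 atm, 298 K, low modes treated after Grimme), counted from the minimum at the start of the path, unless noted; in that minimum the molecules form a single complex.

The two sides of the step stand apart by a reaction energy that comes to -1.8 kcal/mol from the first minimum to the last, the products lying together as one complex. At this level, and counted from complex to complex, the step is less downhill than the forecaster expected. For the climb, the computed profile has a barrier that comes to 1.1 kcal/mol. The blind guess of 3.0 kcal/mol for the barrier lay 1.9 kcal/mol too high. The path was followed from a single initial conformer.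

GFN2-xTB gave the bond orders, of Wiberg's kind. Where does H6 stand relative to N6? The reactant side has N6-H6 of length 1.06 Å in the path's first minimum. The saddle point has N6-H6 at 1.35 Å at the saddle and a bond order of 0.37 for N6-H6.

What of O4, the atom that receives H8? The computed saddle point shows a bond order of 1.38 for O4-C9. For its contact with H8 the same structure shows an H8-O4 separation of 1.52 Å at the transition state and a bond order of 0.18 for H8-O4. The product side has H8-O4 at 1.00 Å at the product end.

Now O10. The saddle point carries a bond order of 0.50 for O10-H6 at the saddle and an O10-H6 distance of 1.15 Å at the saddle point. The guess of 1.12 Å for O10-H6 was 0.03 Å too short. The product side has O10-H6 at 0.99 Å at the path's end.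

Last comes N8, the atom that gives up H8. The reactant side has an N8-H8 distance of 1.04 Å at the reactant end of the path. The saddle point carries a bond order of 0.71 for N8-H8 in the transition state and an N8-H8 distance of 1.09 Å at the transition state. The guess of 1.20 Å for N8-H8 lay 0.11 Å too long. The potential approximates ωB97M-V/def2-TZVPD. To agree with DFT on steps of this kind, the energy of the saddle point was lowered by three tenths of a kcal/mol.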